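Which bonds change when this sulfine meets this alkene, and what barrier does the step have?

As drawn, `Fc1c(F)c(F)c(/[CH:2]=[S+:9]/[O-:3])c(F)c1F.CS[CH:7]=[CH2:4]>>CS[C@H:7]1[C@H:2](c2c(F)c(F)c(F)c(F)c2F)[S:9][O:3][CH2:4]1` puts a pentafluorophenyl group and one hydrogen on C2, a methylthio group and one hydrogen on C7, and two hydrogens on the terminal carbon C4. The step drawn here, read from left to right, is a 1,3-dipolar cycloaddition of a sulfine (a thiocarbonyl oxide) to an alkene. This sulfine has two forms, and this step starts from the one with the larger group on carbon across from the oxygen; its barrier and reaction energy count from that form alone.

The sulfine `Fc1c(F)c(F)c(/[CH:2]=[S+:9]/[O-:3])c(F)c1F` offers its reacting atoms as a chain: C2 is doubly bonded to S9, which carries a formal positive charge, and S9 is singly bonded to O3, which carries a formal negative charge. The alkene `CS[CH:7]=[CH2:4]` has its double bond between C7 and C4. Two bonds form: C2-C7 joins the carbon of the sulfine to the alkene carbon that bears the methylthio group, and O3-C4 joins the oxygen to the methylene end. C2-S9 drops to a single bond, and C7-C4 drops to a single bond. The formal charges on S9 and O3 are absent from the product `CS[C@H:7]1[C@H:2](c2c(F)c(F)c(F)c(F)c2F)[S:9][O:3][CH2:4]1`. Its ring has five atoms, in the order C2, S9, O3, C4, C7. C2 and C7 are both drawn with a defined configuration in the product. The saddle point of this step is exo, with the methylthio group as the reference group.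

The geometries are those optimised in the gas phase, and a solvent model enters by single-point energies on them; every barrier is taken from the separated molecules; every barrier here is an electronic energy at B3LYP-D3(BJ)/def2-SVP. The barrier of this step is 11.0 kcal/mol in the gas phase, 13.3 kcal/mol in a conductor-like polarizable continuum model of acetonitrile, a shift of +2.3 kcal/mol with the change of medium. Looking at all 492 counted steps of this class, this change of medium moves the barrier by +2.5 kcal/mol in the median; +1.2 kcal/mol to +3.6 kcal/mol covers eight of ten steps; this step is one of the counted; it lies within that span. As for a further step of this class, the estimate of the barrier in the conductor-like model of acetonitrile is the value in the gas phase plus 2.5 kcal/mol; that estimate has a margin of 1.3 kcal/mol, the farthest that the span runs from its median; no error of a continuum model is in that margin, only the spread of the shift; with 1.3 kcal/mol of margin on 2.5 kcal/mol, eight cases of ten share the sign of the shift, while its size runs from +1.2 kcal/mol to +3.6 kcal/mol. With this step's own numbers the rule reads 11.0 kcal/mol plus 2.5 kcal/mol, or 13.5 kcal/mol, while the conductor-like model of acetonitrile gives 13.3 kcal/mol, and that leaves 0.2 kcal/mol, inside the margin; with nothing added the gap would be 2.3 kcal/mol. The def2-SVP basis is too small for the bonds of oxidised sulfur. On the same geometries the more reliable ωB97M-V/def2-TZVP gives this step a gas-phase barrier of 22.6 kcal/mol.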